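A: The forecaster could see the structures, the bonds that change, the level, the medium and what was asked. It could see no number of the calculation.

B: Then put the structures down.

A: `[C@H:9]1([CH2:1][C@]2([C@H](C(C)C)CC[C@@H]2C(O)=O)CCC1=C)[O:5][C:2](C)=[O:8]>>C1C[C@H](C(O)=O)[C@]2(CCC([CH:9]=[CH:1]2)=C)[C@@H]1C(C)C.C[C:2](=[O:5])[OH:8]`

B: What class of step is that?

A: The reaction is a loss of acetic acid from an acetate.

B: Read the atoms off for me.

A: O5 is the oxygen bonded to C9, and O8 is the carbonyl oxygen on C2. H1 is bonded to C1, and C1 is bonded to C9. As drawn, O8-H1 forms, C9-O5 breaks and C1-H1 breaks. C2-O8 becomes a single bond, O5-C2 turns into a double bond and C1-C9 turns into a double bond.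

B: How did the forecaster get from there to a barrier?

A: The forecaster thought the step would pay for charge separation with no base or catalyst at hand. It reasoned that C9 was allylic. It expected the positive charge developing at C9 to be shared into the neighbouring double bond. It thought the new C1-C9 double bond would end up conjugated in a diene. It reasoned that both effects should lower the barrier.

B: And the two lengths at the transition state?

A: The forecaster judged that the allylic stabilisation would favour an ion-pair-like structure. That should stretch C9-O5 far beyond its normal length. The hydrogen should sit closer to C1 than to O8, and its bond to C1 should be noticeably lengthened.

B: On what footing do the calculated numbers stand?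

A: Structures and energies were obtained with OrbMol v2, a neural network potential. The potential stands in for ωB97M-V with def2-TZVPD. Each electronic energy holds a correction from a small network taught on like steps at the potential's target DFT level. Counting starts at the minimum at the start of the path, in gas-phase electronic energy.

B: What does the step come to overall?

A: The reactant and products are separated by a 0.7 kcal/mol reaction energy, from start to end of the path, where the products stay together as one complex.

B: And the climb?

A: The calculation returns a 44.2 kcal/mol barrier. The blind forecast of 42.0 kcal/mol for the barrier ended up 2.2 kcal/mol too low. A single initial conformer underlies the barrier.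

B: Now the bonds. What do you mean when you grade them?

A: GFN2-xTB supplied the Wiberg bond orders. The acetate unit has C2-O8 with a bond order of 1.41 in the transition structure and O5-C2 with a bond order of 1.50. In the ring, the computed structure has C1-C9 with a bond order of 1.33.

B: What about the new bond to hydrogen?

A: Its acceptor oxygen shows O8-H1 with a bond order of 0.28. The geometries pair an O8-H1 distance of 1.41 Å at the transition state with O8-H1 of length 0.98 Å at the product end.

B: Take the carbon-oxygen bond at C9 now.

A: Its bond order comes out as follows: C9-O5 with a bond order of 0.22 in the transition structure. The optimised structures have C9-O5 of length 1.46 Å at the reactant end of the path and a C9-O5 distance of 2.14 Å at the saddle point. The guess of 2.25 Å for C9-O5 ended up 0.11 Å too long.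

B: That leaves the hydrogen on C1.

A: There the electronic picture gives C1-H1 with a bond order of 0.52. The optimised geometries carry a C1-H1 distance of 1.09 Å at the reactant end of the path and a C1-H1 distance of 1.25 Å at the saddle. The guess of 1.30 Å for C1-H1 was 0.05 Å too long. The electronic energies contain no zero-point energy, and a hydrogen moves in this step.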